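The forecaster thought at once of a fragmentation through a ring of six atoms. The starting compound is `CC(C=O)C(O)NN`, written with its labels as `C[CH:7]([CH:6]=[O:4])[CH:5](NN)[OH:1]`. C5 carries the hydroxyl group and a hydrazino group, and it is joined to C7. C7 carries a methyl group and the aldehyde carbon C6, whose oxygen is O4. The products are the enol `C/[CH:7]=[CH:6]\[OH:4]` and the formyl hydrazide `NN[CH:5]=[O:1]`. To get there the hydroxyl hydrogen H1 has to change oxygens: H1-O1 breaks and O4-H1 forms. The carbon skeleton is cut as well: C7-C5 breaks. In the drawn structures C5-O1 rises to a double bond, C6-C7 rises to a double bond, and C6-O4 drops to a single bond. The six reacting atoms are O1, H1, O4, C6, C7 and C5, and they are the members of the ring.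

The forecaster reasoned that nothing beyond this single cyclic motion would be needed. On the barrier, the forecaster argued from the groups attached to the reacting atoms. It reasoned that the nitrogen lone pair next to C5 should push into the new carbonyl group, and that this help should already be felt on the way up. The methyl group on C7 was thought to give a mild push to the growing enol double bond. The aldehyde was expected to take up both the hydrogen and the electrons of the breaking carbon-carbon bond. The forecaster concluded that these effects should bring the barrier below that of the unsubstituted fragmentation.

On the geometry, the forecaster assumed that a hydrogen passing across a ring of this size should be caught near the middle of its journey. It expected the bond to the old oxygen to be somewhat stretched, and it expected the bond to the new oxygen to be still long. With the carbon-carbon bond pictured as partly cleaved, the forecaster judged that the transition state should lie centrally between the two ends.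

Now to what the calculation gives. On the course of the reaction, the path runs in one stage. The calculated saddle point shows 1.34 Å for O4-H1 and 1.10 Å for H1-O1 and 2.20 Å for C7-C5 at the transition state. For scale, the calculated starting geometry has H1-O1 measuring 0.97 Å at the reactant end of the path and C7-C5 measuring 1.57 Å. The new bond to oxygen ends up as O4-H1 measuring 0.98 Å at the product end of the path.

How far each bond has gone is best asked of the bond orders, and a word on conventions is due: charges are IAO charges and bond orders are Wiberg bond orders in the IAO basis, at B3LYP-D3(BJ)/def2-SVP. For the hydrogen's two bonds the calculation gives a bond order of 0.31 for O4-H1 at the transition state and a bond order of 0.55 for H1-O1. In terms of progress, O4-H1 has made 34% of its change in bond order, and H1-O1 has made 35% of its change in bond order. For the carbon skeleton, C7-C5 has made 61% of its change in bond order. Comparing the cut with the hydrogen transfer, at the transition state, C7-C5 is further along than H1-O1. Over the whole set, the three forming and breaking bonds have made 44% of their change in bond order on average at the transition state. The calculation also gives a synchronicity of 0.80 at the transition state.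

The remaining question is how high the climb is. For the energies, barriers are counted from the minimum at the reactant end of the path; unless something else is named they are given in electronic energy, in the gas phase, at ωB97M-V/def2-TZVP//B3LYP-D3(BJ)/def2-SVP. The calculation gives a barrier of 24.2 kcal/mol in electronic energy above the minimum at the reactant end of the path at ωB97M-V/def2-TZVP//B3LYP-D3(BJ)/def2-SVP in the gas phase. For the step as a whole it gives a reaction energy of -7.0 kcal/mol in electronic energy between the minima at the two ends of the path at ωB97M-V/def2-TZVP//B3LYP-D3(BJ)/def2-SVP in the gas phase.

That leaves the verdicts, item by item. On the height of the climb, the blind forecast of 32.0 kcal/mol for the barrier in electronic energy above the minimum at the reactant end of the path at ωB97M-V/def2-TZVP//B3LYP-D3(BJ)/def2-SVP in the gas phase came out 7.8 kcal/mol too high. On the bond to the new oxygen, the blind forecast of 1.30 Å for O4-H1 at the transition state came out 0.04 Å too short, which counts as a hit. On the bond to the old oxygen, the forecast of 1.15 Å for H1-O1 came out 0.05 Å too long, which counts as a hit. On the place of the saddle point along the path, the blind forecast that the transition state would be central holds: this is a central transition state.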